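`[N-:2]=[N+:1]=[O:3].CN(C)C(=O)[CH:4]=[C:7](C)C`

Two bonds to make, O3-C7 and N2-C4, and none to break outright, in this reaction: `[N-:2]=[N+:1]=[O:3].CN(C)C(=O)[CH:4]=[C:7](C)C>>CN(C)C(=O)[C@H:4]1[N:2]=[N:1][O:3][C:7]1(C)C`.

The step drawn here, read from left to right, is a 1,3-dipolar cycloaddition of nitrous oxide to an alkene.

Left side, two molecules. One is a three-atom chain with N2 at one end, N1 in the middle and O3 at the other end; as drawn, N1 has a double bond to each neighbour and carries the formal positive charge, while N2 carries the formal negative charge. The other is an open-chain unsaturated amide with a double bond between C4 and C7. C4 carries one hydrogen and the dimethylamide group, attached through its carbonyl carbon; C7 carries two methyl groups and no hydrogen. Right side, one neutral molecule: a five-membered ring of O3, N1, N2, C4 and C7, with one double bond in it, between the two nitrogens. O3-C7 is a new bond, joining the oxygen end of the chain to the carbon with the two methyl groups. N2-C4 is a new bond as well, joining the nitrogen end to the carbon with the amide group. O3-N1 drops to a single bond. C7-C4 drops to a single bond. Note for later: C4 is drawn as a stereocentre in the product, with a defined configuration.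

Only the level of the energy changes: the geometries are those of B3LYP-D3(BJ)/def2-SVP; the comparison is of electronic energies in the gas phase; each reaction energy is taken between the separate, relaxed molecules of the two sides.

From B3LYP-D3(BJ)/def2-SVP to ωB97M-V/def2-TZVP this step's reaction energy goes from -6.2 kcal/mol to -10.5 kcal/mol; that is a shift of -4.3 kcal/mol.

Within the class, over 152 counted steps, shifts run from -6.2 kcal/mol to -3.9 kcal/mol in eight cases of ten, with a median of -5.0 kcal/mol; among those counted, this step lies inside that span.

As to a further step of the class, the class's rule gives its reaction energy at ωB97M-V/def2-TZVP as the one at B3LYP-D3(BJ)/def2-SVP less 5.0 kcal/mol, give or take 1.2 kcal/mol (how far the span above reaches from its median); such a margin covers the move from one level to the other and says nothing of the error left at the second.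

On this step: -6.2 kcal/mol less 5.0 kcal/mol gives -11.2 kcal/mol; at ωB97M-V/def2-TZVP the calculation gives -10.5 kcal/mol, 0.7 kcal/mol away, inside the margin.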